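`N#C/[CH:9]=[CH:3]/[CH:8]=[CH2:2].O=C(C(F)(F)F)[CH:6]=[CH2:7]`

Two bonds have to be made: C2-C6 and C9-C7. Nothing has to break outright. Three double bonds give way instead. C2-C8 drops to a single bond. C3-C9 drops to a single bond. C6-C7 drops to a single bond. C8-C3 rises to a double bond. The partners are `[CH2:2]=[CH:8]/[CH:3]=[CH:9]/C#N` and `[CH2:7]=[CH:6]C(=O)C(F)(F)F`. C9 carries the cyano group and C2 is a methylene end. C6 carries the carbonyl group with its trifluoromethyl group and C7 is a methylene end. C2, C8, C3, C9, C7 and C6 end up in a six-membered ring, `N#C[C@H]1C=CC[C@H](C(=O)C(F)(F)F)C1`.

As drawn, from left to right, this step is a Diels-Alder reaction.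

The transition state has its reacting atoms in a ring of six, and it is exo, with the ketone's carbonyl group s-cis to the C6-C7 double bond. Now I want its height. What do I mean by the barrier, though? Which kind of energy do I quote? Which level do I quote it at?

Energies are given in electronic energy at ωB97M-V/def2-TZVP//B3LYP-D3(BJ)/def2-SVP in the gas phase, unless something else is named, and a barrier is counted from the separated molecules. My starting value for this saddle point is a barrier in electronic energy above the separated molecules at ωB97M-V/def2-TZVP//B3LYP-D3(BJ)/def2-SVP in the gas phase that comes to 16.5 kcal/mol.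

I move on to zero-point energy. Here I get a barrier in electronic energy with zero-point energy above the separated molecules at ωB97M-V/def2-TZVP//B3LYP-D3(BJ)/def2-SVP in the gas phase that comes to 18.5 kcal/mol. I take the shift at the level of the geometries: going from electronic energy to electronic energy with zero-point energy at B3LYP-D3(BJ)/def2-SVP in the gas phase raises the barrier, counted from the separated molecules, by 2.0 kcal/mol.

The enthalpy of activation is the difference in enthalpy between the saddle point and the separated molecules, with thermal energy and the pressure-volume term included. Enthalpy is my next stop, with a barrier in enthalpy above the separated molecules at ωB97M-V/def2-TZVP//B3LYP-D3(BJ)/def2-SVP in the gas phase that comes to 17.6 kcal/mol. For the shift I note that going from electronic energy to enthalpy at B3LYP-D3(BJ)/def2-SVP in the gas phase raises the barrier, counted from the separated molecules, by 1.1 kcal/mol.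

I go on to the next kind and write down a barrier in free energy (harmonic, 1 atm) above the separated molecules at ωB97M-V/def2-TZVP//B3LYP-D3(BJ)/def2-SVP in the gas phase that comes to 31.4 kcal/mol. For its shift I note that going from electronic energy to free energy (harmonic, 1 atm) at B3LYP-D3(BJ)/def2-SVP in the gas phase raises the barrier, counted from the separated molecules, by 14.9 kcal/mol.

Now I change the treatment of the low modes and keep the standard state. That gives a barrier in free energy (low modes after Grimme, 1 atm) above the separated molecules at ωB97M-V/def2-TZVP//B3LYP-D3(BJ)/def2-SVP in the gas phase that comes to 32.4 kcal/mol. Alongside it, going from electronic energy to free energy (low modes after Grimme, 1 atm) at B3LYP-D3(BJ)/def2-SVP in the gas phase raises the barrier, counted from the separated molecules, by 15.9 kcal/mol.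

The last switch is the standard state. With harmonic modes I land on a barrier in free energy (harmonic, 1 M) above the separated molecules at ωB97M-V/def2-TZVP//B3LYP-D3(BJ)/def2-SVP in the gas phase that comes to 29.5 kcal/mol. Its shift I note as well: going from electronic energy to free energy (harmonic, 1 M) at B3LYP-D3(BJ)/def2-SVP in the gas phase raises the barrier, counted from the separated molecules, by 13.0 kcal/mol. With the low modes after Grimme I land on a barrier in free energy (low modes after Grimme, 1 M) above the separated molecules at ωB97M-V/def2-TZVP//B3LYP-D3(BJ)/def2-SVP in the gas phase that comes to 30.5 kcal/mol. Beside it I note that going from electronic energy to free energy (low modes after Grimme, 1 M) at B3LYP-D3(BJ)/def2-SVP in the gas phase raises the barrier, counted from the separated molecules, by 14.0 kcal/mol.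

Now I keep the geometries and change the level. On the geometries optimised at B3LYP-D3(BJ)/def2-SVP, the saddle point's and those of the minima on both sides, the barrier in electronic energy above the separated molecules in the gas phase comes to 10.0 kcal/mol at B3LYP-D3(BJ)/def2-SVP, 12.0 kcal/mol at M06-2X/6-31G(d), 15.4 kcal/mol at M06-2X/def2-TZVP, 16.0 kcal/mol at ωB97X-D/6-311+G(d,p) and 16.5 kcal/mol at ωB97M-V/def2-TZVP. I take the shifts in turn. Set against B3LYP-D3(BJ)/def2-SVP, M06-2X/6-31G(d)//B3LYP-D3(BJ)/def2-SVP raises the barrier, counted from the separated molecules, by 2.1 kcal/mol, both in electronic energy in the gas phase. Next in line, set against B3LYP-D3(BJ)/def2-SVP, M06-2X/def2-TZVP//B3LYP-D3(BJ)/def2-SVP raises the barrier, counted from the separated molecules, by 5.5 kcal/mol, both in electronic energy in the gas phase. I close with the remaining one: set against B3LYP-D3(BJ)/def2-SVP, ωB97X-D/6-311+G(d,p)//B3LYP-D3(BJ)/def2-SVP raises the barrier, counted from the separated molecules, by 6.0 kcal/mol, both in electronic energy in the gas phase.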